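How high is the barrier of the step `C[O:7][CH2:6][C@@:1]1(C)O[CH2:8]1>>C[O:7][C@@:1]1(C)O[CH2:8][CH2:6]1`, and what does its transition state look like?

Let us go slowly, and start from a blind forecast. The forecaster could see the structures, the bonds that change, the level and the medium, but it could see no number of the calculation. You can read the same drawing. In the reactant, C1 and C8 share a three-membered ring with an oxygen. C1 also carries a methyl group and the side-chain carbon C6, and C6 carries the methoxy oxygen O7. In the product, a four-membered ring holds C1, that same oxygen, C8 and C6, and O7 stands on C1 beside the methyl group. Four bonds change: C1-C8 breaks, C6-O7 breaks, C1-O7 forms and C8-C6 forms. So the methoxy group moves from C6 to C1, and C8 moves from C1 to C6, all within one step.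

Now follow the forecast. The forecaster pictured a four-center core of C1, C8, C6 and O7 with partial bonds around it. The forecaster reasoned that saturated sigma bonds would be hard to exchange this way. It argued that the orbitals would overlap poorly in such a core. The forecaster thought the ring bond C1-C8 would be cheaper to stretch than an ordinary carbon-carbon bond. The ring oxygen should lend electron density to C1, and the methyl group on C1 should help with partial positive character there. Against that, O7 would have to leave C6 and attack C1 in one motion, and C8 would have to swing across to C6. The forecaster concluded that one figure for the electronic barrier should weigh these costs and reliefs. The forecaster expected C1-C8 to be stretched past a normal single bond. It expected C1-O7 to be partly made at the transition state. The forecaster reasoned that bond breaking and bond making would be about equally advanced, so the transition state should lie central on the path.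

Now to the calculation, and to the height. Barriers are counted from the minimum at the reactant end of the path; unless something else is named they are given in electronic energy, in the gas phase, at ωB97M-V/def2-TZVP//B3LYP-D3(BJ)/def2-SVP. For the whole step the calculation has a reaction energy of -11.4 kcal/mol in electronic energy between the minima at the two ends of the path at ωB97M-V/def2-TZVP//B3LYP-D3(BJ)/def2-SVP in the gas phase. The climb itself comes out as a 99.5 kcal/mol barrier in electronic energy above the minimum at the reactant end of the path at ωB97M-V/def2-TZVP//B3LYP-D3(BJ)/def2-SVP in the gas phase. The blind forecast of 65.0 kcal/mol for the barrier in electronic energy above the minimum at the reactant end of the path at ωB97M-V/def2-TZVP//B3LYP-D3(BJ)/def2-SVP in the gas phase came out 34.5 kcal/mol too low.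

Next, the geometry. The optimised path opens with C1-C8 measuring 1.47 Å at the reactant end of the path and arrives at C1-C8 measuring 2.00 Å at the transition state. The forecast of 2.10 Å for C1-C8 came out 0.10 Å too long, which counts as a hit. The forming side of the exchange offers C1-O7 measuring 1.39 Å at the product end of the path and C1-O7 measuring 2.14 Å at the transition state. The forecast of 2.00 Å for C1-O7 came out 0.14 Å too short, which counts as a hit. The reacting atoms form a ring of four, and the other two bonds of that ring are C8-C6 measuring 2.19 Å and C6-O7 measuring 1.99 Å. The motion through this point has a single imaginary frequency of 705i cm-1. Of the stretching of the four forming and breaking bonds in the imaginary mode, C8-C6 makes up 43%. Of the stretching of the four forming and breaking bonds in the imaginary mode, C6-O7 makes up 43%.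

By bond order is meant the Wiberg bond order in the IAO basis, by charge the IAO charge, at B3LYP-D3(BJ)/def2-SVP. With that settled, how far has each bond come? For the breaking pair, the bond order of C1-C8 at the transition state, 0.22, is smaller than that of C6-O7, 0.34. For the forming pair, the bond order of C8-C6 at the transition state, 0.40, is larger than that of C1-O7, 0.24. On the breaking side, C1-C8 stands at 79% of its change in bond order at the transition state, and C6-O7 stands at 68% of its change in bond order. On the forming side, C8-C6 stands at 39% of its change in bond order, and C1-O7 stands at 22% of its change in bond order. At the transition state, C1-O7 is less advanced than C1-C8, and at the transition state, C6-O7 is further along than C8-C6. So bond breaking runs ahead of bond making, whereas the forecaster expected the two to be about equally advanced. Along the path the bonds change in one stage, with a synchronicity of 0.72 at the transition state. On average the four forming and breaking bonds stand at 52% of their change in bond order at the transition state. As for where the transition state stands on the path, the blind forecast that the transition state would be central holds: this is a central transition state.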